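What can be trusted before any number arrives? The drawing: `BrC1(C[C@@]1(C)C(NCCCn1c[c:4](nc1)[Cl:7])=O)Br.C1[NH:5]CCC1>>n1(cn[c:4](c1)[NH+:5]1CCCC1)CCCNC([C@@]1(CC1(Br)Br)C)=O.[Cl-:7]`. The substrate carries a five-membered ring with two nitrogens. In that ring, C4 bears Cl7, with a ring nitrogen on one side and a ring carbon bearing hydrogen on the other. In the pyrrolidine, N5 bears one hydrogen and two methylene groups. On the right of the arrow, C4-N5 is a new bond and C4-Cl7 is lost. N5 keeps its hydrogen and bears a positive charge, and chloride stands as a separate anion. The step is an attack by a neutral amine at a heteroaryl carbon that bears chlorine.

How high is the barrier of this step? A sceptic asks what has to be known before that question can have an answer: which kind of energy is meant, and which zero? To begin with, barriers start from the separated molecules, as gas-phase electronic energy, except where stated. The structures and energies were computed with OrbMol v2, which is a neural network potential. For the saddle point of this step, the computation returns a barrier of 29.3 kcal/mol, in electronic energy, above the isolated molecules. The barrier is that of one initial conformer.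

That figure holds no vibrations, so what does free energy say? The treatment after Grimme gives each vibration an entropy between that of a harmonic oscillator and that of a free rotor, closer to the rotor the softer the vibration, while zero-point energy and enthalpy stay harmonic. Free energy comes out as a barrier of 44.4 kcal/mol, in free energy (low modes after Grimme, 1 atm and 298 K), above the separate molecules. Set beside the bare figure, in free energy, the barrier from the separated molecules is 15.1 kcal/mol higher than in electronic energy.

One choice remains open. Must the count begin with the two molecules apart, or with the minimum that they form together? The second choice carries a barrier of 33.3 kcal/mol, in electronic energy, above the complex of the two partners. From the complex of the two partners the electronic barrier is 4.0 kcal/mol higher than from the separated molecules. The free-energy counterpart is a barrier of 35.7 kcal/mol, in free energy, above the complex of both partners.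

And what does the whole step yield? The step has a -26.3 kcal/mol reaction energy, in electronic energy, between the path's two minima, the products staying together as an ion pair (from the complex, not from the separate molecules). The potential mimics ωB97M-V/def2-TZVPD. To agree with DFT on similar steps, the energy of the saddle point was lowered by three tenths of a kcal/mol.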